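`[Pd+:2](<-[P:3](C1CCCCC1)(C1CCCCC1)C1CCCCC1)([c:5]1c(c(cc(O)c(=O)c1O)C)C(=O)OC)<-[OH:4][B-:6]1(OCCO1)[c:1]1ccc(cc1)F`

A: Two aryl groups share this drawing, a para-fluorophenyl held on boron through C1 and a heavily substituted ring held on palladium through C5: `[Pd+:2](<-[P:3](C1CCCCC1)(C1CCCCC1)C1CCCCC1)([c:5]1c(c(cc(O)c(=O)c1O)C)C(=O)OC)<-[OH:4][B-:6]1(OCCO1)[c:1]1ccc(cc1)F>>[Pd:2](<-[P:3](C1CCCCC1)(C1CCCCC1)C1CCCCC1)([c:1]1ccc(F)cc1)([c:5]1c(O)c(c(cc(c1C(OC)=O)C)O)=O)<-[OH:4][B:6]1OCCO1`.

B: What does the palladium ring carry?

A: Going around from C5, it carries a methyl ester, a methyl group, a hydroxyl group, a ketone oxygen and a second hydroxyl group.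

B: And the other atoms on the metal?

A: P3 belongs to tricyclohexylphosphine. The third neighbour of Pd2 is the hydroxyl oxygen O4, which gives both its electrons to the metal and stays bonded to B6.

B: What surrounds boron?

A: B6 holds C1, O4 and both oxygens of a glycol ring, and it carries the negative charge, while palladium carries the positive one. In the final drawing both charges are gone, both aryl groups sit on Pd2, and B6 holds only its three oxygens.

B: Where do the numbers for this come from?

A: The neural network potential OrbMol v2 produced both geometries and energies.

B: Which group travels, then?

A: The step is an aryl transfer from boron to palladium (a transmetalation). Pd2-C1 forms and C1-B6 breaks.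

B: Where does C1 sit before the transfer begins, and how does its path run?

A: C1 already touches Pd2 at the start, though the drawing shows no bond between the two. Pd2-C1 passes from 2.36 Å through 2.14 Å at the top of the barrier to 2.03 Å.

B: How does boron let go?

A: C1-B6 goes from 1.63 Å in the starting form to 1.98 Å at the top of the barrier. B6-O4 is 1.57 Å in the starting form, 1.46 Å at the top of the barrier and 1.39 Å in the final form. The sum of the three oxygen-boron-oxygen angles at B6 reads 341° at the top of the barrier, against 324° in the starting form and 360° in the final form.

B: How are the atoms arranged around the metal along the way?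

A: At the top of the barrier the four atoms on Pd2 pair off, C1 across from P3 and O4 across from C5. At the top of the barrier the angle C5-Pd2-C1 comes to 91°; it is 105° in the starting form and 84° in the final form. The angle C5-Pd2-O4 goes from 173° through 170° at the top of the barrier to 171°. Pd2-P3 goes from 2.29 Å through 2.35 Å at the top of the barrier to 2.43 Å.

B: What stands behind those energies?

A: The potential was trained to match ωB97M-V with def2-TZVPD.

B: And how do they read for this step?

A: Barriers start from the starting minimum, in gas-phase electronic energy. The path crosses a barrier of 10.7 kcal/mol. The barrier is that of one initial conformer.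

B: Where does the path finish?

A: The step ends 2.5 kcal/mol below its start, and the final form faces a return barrier of 13.2 kcal/mol.

B: What about the rest of the cycle?

A: Only this step of the cycle was computed.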